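Take the rearrangement `[H]/N=[C:5](/[NH2:7])[CH:8](N)[CH2:4]O>>[H]/N=[C:5](\[CH2:4]O)[CH:8](N)[NH2:7]`. How high is the barrier above the reactant, and where between reactant and product does the transition state lie? The answer is wanted in the following convention. Bond orders (Wiberg, IAO basis) and IAO charges are ours, at B3LYP-D3(BJ)/def2-SVP on the geometries of the RGD1 data set. The saddle point and the energies are that set's own: electronic energies at B3LYP-D3/TZVP in the gas phase, each side as the set optimised it. The set assigned the saddle point to this reaction with a trained classifier, and it reports no path followed from it at a DFT level.

Which bonds change? In the reactant, C5 carries the imine nitrogen, the amino nitrogen N7 and the carbon C8. C8 in turn holds a second amino group and the hydroxymethyl carbon C4. In the product, C4 sits on C5 and N7 sits on C8. So C4-C5 and C8-N7 form, while C8-C4 and C5-N7 break, and the bond between C5 and C8 is drawn the same on both sides.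

What shape does the saddle point have? The reacting atoms C4, C5, N7 and C8 form a ring of four atoms.

How far has the carbon shift come at the saddle point? For the breaking bond, C8-C4 has made 100% of its change in bond order at the transition state, and for the forming one, C4-C5 has made 96% of its change in bond order.

How far has the nitrogen shift come? Here C5-N7 has made 21% of its change in bond order, and C8-N7 has made 7% of its change in bond order.

How does the carbon shift compare with the nitrogen shift? At the transition state, C4-C5 is further along than C8-N7, and at the transition state, C8-C4 is further along than C5-N7.

Where does that place the saddle point overall? Over all of them, the four forming and breaking bonds have made 56% of their change in bond order on average at the transition state, and the saddle point is central.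

How high is the climb? The calculation gives a barrier above the reactant that comes to 61.0 kcal/mol.

What is the balance between the two sides? The computed result is an 8.8 kcal/mol reaction energy.

And the way back? It has a reverse barrier of 52.2 kcal/mol above the product.

In short: a barrier of 61.0 kcal/mol above the reactant at B3LYP-D3/TZVP; a central transition state.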